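`CC(=O)N(C)[C:8](/[CH:9]=[CH:2]\[CH:1]=[CH2:7])=[C:6]=O`

The bonds to make and break run over C6, C7, C8, C9, C2 and C1 in this reaction: `CC(=O)N(C)[C:8](/[CH:9]=[CH:2]\[CH:1]=[CH2:7])=[C:6]=O>>CC(=O)N(C)[C:8]1=[CH:9][CH:2]=[CH:1][CH2:7][C:6]1=O`. As drawn, from left to right, this step is a six-electron ring closure of a dienylketene to a cyclohexa-2,4-dienone. On the left sits an open-chain ketene. C6 carries the oxygen and is double-bonded to C8, and C8 carries a chain of C9, C2, C1 and C7, with double bonds at C9-C2 and C1-C7 as drawn. C7 is the open end of that chain, a methylene end with two hydrogens. C8 also holds a nitrogen, and that nitrogen carries a methyl group and an acetyl group. Across the C9-C2 double bond, C8 and C1 are drawn cis. On the right sits a six-membered ring of carbon atoms with a ketone at C6. The one new bond is C6-C7, which ties the ketene carbon to the methylene end and closes the ring. No bond breaks outright; the other changes are in bond order. C6-C8 drops to a single bond. C8-C9 rises to a double bond. C9-C2 drops to a single bond. C2-C1 rises to a double bond. C1-C7 drops to a single bond, and C7 ends up as a ring methylene bonded to C6. The energies are electronic, in the gas phase; each reaction energy is taken between the reactant and the product, each at its lowest located minimum; the two levels differ in how the energy is computed, not in the structures: the geometries are those of B3LYP-D3(BJ)/def2-SVP. This step's reaction energy reads -29.6 kcal/mol at B3LYP-D3(BJ)/def2-SVP and -26.2 kcal/mol at B3LYP-D3(BJ)/def2-TZVP; that is a shift of +3.4 kcal/mol. Among the 127 steps counted for this class, the same change of level shifts the reaction energy by +3.3 kcal/mol in the median, by +2.5 kcal/mol to +4.2 kcal/mol in eight of ten; this step, one of those counted, lies inside that span. With a further step of this class in hand, the estimate of the reaction energy at B3LYP-D3(BJ)/def2-TZVP is the value at B3LYP-D3(BJ)/def2-SVP plus 3.3 kcal/mol, allowing 0.9 kcal/mol (how far that span reaches from its median); that margin is on the change of level alone. This step by the rule: -29.6 kcal/mol plus 3.3 kcal/mol comes to -26.3 kcal/mol, against -26.2 kcal/mol at B3LYP-D3(BJ)/def2-TZVP; the two values lie 0.1 kcal/mol apart, inside the margin.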